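A: Begin with what the forecaster could see. It had the drawn ether `C#[C:6][CH2:4][O:5][C:8](C)([CH3:2])C#C`, the three fragments `C#CC(=C)C`, `C=O` and `C#C`, and the list of bonds that change. It had no energy, no distance and no optimised geometry.

B: And the list itself?

A: H2 leaves the methyl carbon C2 and goes to the alkyne carbon C6. C2-H2 breaks and C6-H2 forms. C8-O5 breaks and C4-C6 breaks. The reacting atoms close a ring of six at the transition state.

B: How did the forecaster get from that to a barrier?

A: The forecaster reasoned that the fragmentation should be costly. It reasoned that an alkyne carbon would take up a hydrogen poorly and that an unactivated methyl group would give one up reluctantly. It expected these features to push the barrier above those of ordinary ene reactions.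

B: Anything on the other side?

A: The forecaster thought that the tertiary carbon C8 would help to loosen the carbon-oxygen bond.

B: And the place of the saddle point?

A: The forecaster expected the step to be markedly endothermic, so the transition state should lie late. It pictured C4-C6 as already stretched and expected H2 to be past the midpoint on its way to C6.

B: Then the geometry. Where does H2 sit?

A: In the optimised reactant we have C2-H2 measuring 1.10 Å at the reactant end of the path. At the saddle point the structure shows C2-H2 measuring 1.46 Å at the transition state and C6-H2 measuring 1.26 Å. On that new bond to hydrogen, the forecast of 1.40 Å for C6-H2 is 0.14 Å longer than the calculated value and counts as a hit.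

B: And the carbon-carbon bond that releases the acetylene?

A: It starts as C4-C6 measuring 1.47 Å at the reactant end of the path and appears as C4-C6 measuring 1.85 Å at the transition state. The forecast of 2.05 Å for C4-C6 is 0.20 Å longer than the calculated value.

B: What of the ether bond?

A: The calculation has C8-O5 measuring 1.43 Å at the reactant end of the path and C8-O5 measuring 2.09 Å at the transition state.

B: What moves in the imaginary mode?

A: The saddle point has a single imaginary frequency of 914i cm-1. In it, C2-H2 makes up 50% of the stretching of the four forming and breaking bonds in the imaginary mode, and C6-H2 makes up 40% of the stretching of the four forming and breaking bonds in the imaginary mode.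

B: Lengths alone say nothing on how far each bond has come. What are you counting with?

A: A convention: the charges are IAO charges and the bond orders are of Wiberg's kind, in the IAO basis, at B3LYP-D3(BJ)/def2-SVP. Bond by bond, C6-H2 stands at 58% of its change in bond order at the transition state, and C2-H2 stands at 65% of its change in bond order. For the two skeletal bonds, C8-O5 stands at 70% of its change in bond order, and C4-C6 stands at 49% of its change in bond order.

B: And over all four?

A: On average the four forming and breaking bonds stand at 61% of their change in bond order. As to where the saddle point lies, the blind forecast that the transition state would be late holds: the transition state is late.

B: Does the path pause anywhere?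

A: The path has a single stage.

B: Now energies. From where, and in which kind?

A: To fix that, barriers are counted from the minimum at the reactant end of the path; unless something else is named they are given in electronic energy, in the gas phase, at ωB97M-V/def2-TZVP//B3LYP-D3(BJ)/def2-SVP. Between the ends, the computed result is a reaction energy of 31.4 kcal/mol in electronic energy between the minima at the two ends of the path at ωB97M-V/def2-TZVP//B3LYP-D3(BJ)/def2-SVP in the gas phase.

B: How high is the climb, and does it depend on the functional?

A: The geometry level itself yields a barrier of 74.4 kcal/mol in electronic energy above the minimum at the reactant end of the path at B3LYP-D3(BJ)/def2-SVP in the gas phase. A single point on the same geometry brings a barrier of 86.1 kcal/mol in electronic energy above the minimum at the reactant end of the path at M06-2X/def2-TZVP//B3LYP-D3(BJ)/def2-SVP in the gas phase. The reference value is a barrier of 85.3 kcal/mol in electronic energy above the minimum at the reactant end of the path at ωB97M-V/def2-TZVP//B3LYP-D3(BJ)/def2-SVP in the gas phase.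

B: And set against it?

A: The blind forecast of 58.0 kcal/mol for the barrier in electronic energy above the minimum at the reactant end of the path at ωB97M-V/def2-TZVP//B3LYP-D3(BJ)/def2-SVP in the gas phase lies 27.3 kcal/mol under the calculated value.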